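`COC(=O)C[N+:4](=[CH2:5])[O-:2].FC(F)(F)[C:3]#[C:7]C(F)(F)F`

C5-C3 and O2-C7 are the two bonds you have to make, and the drawing holds both of their ends: `COC(=O)C[N+:4](=[CH2:5])[O-:2].FC(F)(F)[C:3]#[C:7]C(F)(F)F>>COC(=O)C[N:4]1[CH2:5][C:3](C(F)(F)F)=[C:7](C(F)(F)F)[O:2]1`. The step drawn here, read from left to right, is a 1,3-dipolar cycloaddition of a nitrone to an alkyne.

Start with the left side. What is the molecule with the charges? It is the nitrone. N4 carries a formal positive charge, and O2, joined to N4 by a single bond, carries a formal negative charge and has no other partner. C5 is a methylene end with two hydrogens, double-bonded to N4. The third group on N4 is a further methylene, and that one bears the methyl ester.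

And its partner? It is a symmetrical alkyne. C3 and C7 are joined by a triple bond, each of them bears one trifluoromethyl group, and neither bears a hydrogen.

Now look at the right side. You have one neutral molecule there, with a ring of five atoms: N4, C5, C3, C7 and O2, and then back to N4.

Which bonds are new? C5-C3 forms, joining the methylene end of the nitrone to one alkyne carbon. O2-C7 forms, joining the oxygen to the other alkyne carbon.

And which bonds are gone? No bond is lost outright, as every pair of atoms bonded on the left is still bonded on the right. What goes is multiple bonding. C5-N4 drops to a single bond, and the formal charges on N4 and O2 are gone from the drawing. C3-C7, a triple bond on the left, is a double bond on the right, and it stands inside the ring.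

Reaction energies are differences between the separate, relaxed molecules of the two sides; the comparison is of electronic energies in the gas phase; one set of geometries, optimised at B3LYP-D3(BJ)/def2-SVP, serves both levels. From B3LYP/def2-SVP to B3LYP-D3(BJ)/def2-SVP this step's reaction energy goes from -53.1 kcal/mol to -63.3 kcal/mol, a shift of -10.2 kcal/mol. In this class, with 416 steps counted, the shift has a median of -6.9 kcal/mol, eight of ten from -8.7 kcal/mol to -5.4 kcal/mol; among those counted, this step lies under that span. With a further step of this class in hand, its reaction energy at B3LYP/def2-SVP less 6.9 kcal/mol stands for the one at B3LYP-D3(BJ)/def2-SVP, with a margin of 1.8 kcal/mol (how far that span reaches from its median); the margin is on the shift between the two levels alone, not on how accurate either level is. Applied to this step, the rule turns -53.1 kcal/mol into -60.0 kcal/mol (less 6.9 kcal/mol), where B3LYP-D3(BJ)/def2-SVP gives -63.3 kcal/mol, a gap of 3.3 kcal/mol, outside the margin.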